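`CCO[C:3](/[CH:6]=[CH:1]\[CH:2]=[CH:7]/[C:5](C)=[CH2:9])=[CH2:8]`

The chain carries an ethoxy group on C3 and a methyl group on C5, and each of these two carbons also holds a terminal methylene, C8 and C9: `CCO[C:3](/[CH:6]=[CH:1]\[CH:2]=[CH:7]/[C:5](C)=[CH2:9])=[CH2:8]>>CCO/[C:3]1=[CH:6]/[CH:1]=[CH:2]\[CH:7]=[C:5](\C)[CH2:9][CH2:8]1`. The ethoxy group and the methyl group stand right next to the two carbons that have to join. C9-C8 forms. Read along the chain: C3-C8 drops to a single bond, C6-C3 rises to a double bond, C1-C6 drops to a single bond, C2-C1 rises to a double bond, C7-C2 drops to a single bond, C5-C7 rises to a double bond and C9-C5 drops to a single bond. The product holds an eight-membered ring with both groups still on it.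

As drawn, from left to right, this step is an 8 pi electrocyclic ring closure of an octatetraene. The barrier is counted from the lowest conformer of the tetraene; the reactant end of the computed path is a coiled form of the chain that lies above that conformer, so the small height over that end is not the barrier of the reaction.

Anyone planning this reaction wants one figure for the barrier, yet the same saddle point can be quoted in several ways. How high is it? How far does the figure move with the kind of energy? From which point is it counted?

For the figures, here the level is ωB97M-V/def2-TZVP//B3LYP-D3(BJ)/def2-SVP in the gas phase, energies are told in electronic energy and a barrier is measured from the reactant at its lowest located minimum, save where something else is named. On that footing the calculation puts the saddle point at a 14.6 kcal/mol barrier at ωB97M-V/def2-TZVP//B3LYP-D3(BJ)/def2-SVP in the gas phase, in electronic energy, above the reactant at its lowest located minimum. Bringing in the zero-point energy of the vibrations, we get a 14.3 kcal/mol barrier at ωB97M-V/def2-TZVP//B3LYP-D3(BJ)/def2-SVP in the gas phase, in electronic energy with zero-point energy, above the reactant at its lowest located minimum. Enthalpy is the next stop, with a 13.7 kcal/mol barrier at ωB97M-V/def2-TZVP//B3LYP-D3(BJ)/def2-SVP in the gas phase, in enthalpy, above the reactant at its lowest located minimum. Free energy comes after that, and the harmonic treatment has a 15.7 kcal/mol barrier at ωB97M-V/def2-TZVP//B3LYP-D3(BJ)/def2-SVP in the gas phase, in free energy (harmonic, 1 atm), above the reactant at its lowest located minimum.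

The treatment of low modes after Grimme places the entropy of each vibration between that of a harmonic oscillator and that of a free rotor, closer to the rotor the softer the vibration, and keeps zero-point energy and enthalpy harmonic. With those low modes the saddle point stands at a 15.0 kcal/mol barrier at ωB97M-V/def2-TZVP//B3LYP-D3(BJ)/def2-SVP in the gas phase, in free energy (low modes after Grimme, 1 atm), above the reactant at its lowest located minimum. The remaining change of setting is the standard state, which gives a 15.7 kcal/mol barrier at ωB97M-V/def2-TZVP//B3LYP-D3(BJ)/def2-SVP in the gas phase, in free energy (harmonic, 1 M), above the reactant at its lowest located minimum and a 15.0 kcal/mol barrier at ωB97M-V/def2-TZVP//B3LYP-D3(BJ)/def2-SVP in the gas phase, in free energy (low modes after Grimme, 1 M), above the reactant at its lowest located minimum.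

Now the starting point of the count. The reactant end of the path is a starting point of its own, and from there the calculation has a 7.8 kcal/mol barrier at ωB97M-V/def2-TZVP//B3LYP-D3(BJ)/def2-SVP in the gas phase, in electronic energy, above the minimum at the reactant end of the path.

This step has a -21.0 kcal/mol reaction energy at B3LYP-D3(BJ)/def2-SVP in the gas phase, in electronic energy, between the minima at the two ends of the path. It shows a -22.3 kcal/mol reaction energy at ωB97M-V/def2-TZVP//B3LYP-D3(BJ)/def2-SVP in the gas phase, in electronic energy, between the minima at the two ends of the path.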